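Student: Which groups sit at the reacting atoms of these two molecules, and which bonds change between them?

Tutor: Let us take it slowly, and begin with the reaction as drawn: `COC(=O)[N-:7]/[N+:5](C)=[N:1]/C.CS[C:3]#[C:2]C>>COC(=O)[N:7]1[N:5](C)[N:1](C)[C:2](C)=[C:3]1SC`.

As drawn, from left to right, this step is a 1,3-dipolar cycloaddition of an azimine to an alkyne.

Start with the azimine, `C/[N:1]=[N+:5](\C)[N-:7]C(=O)OC`, whose three nitrogens stand in a chain. N7, at one end, carries the formal negative charge and bears the methoxycarbonyl group. N5, in the middle, carries the formal positive charge and a methyl group. N1, at the other end, bears a methyl group and is joined to N5 by a double bond. Now the alkyne, `C[C:2]#[C:3]SC`: C3 bears a methylthio group and C2 bears a methyl group. Two bonds form. N1-C2 joins the two methyl-bearing atoms, and N7-C3 joins the nitrogen of the methoxycarbonyl group to the carbon of the methylthio group. N1-N5 drops to a single bond. C2-C3, a triple bond in the alkyne, is a double bond in the product, `COC(=O)[N:7]1[C:3](SC)=[C:2](C)[N:1](C)[N:5]1C`. That product is a five-membered ring of N7, N5, N1, C2 and C3, and it carries no formal charges.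

The zero of every barrier is the separated molecules; barriers are told in electronic energy, at B3LYP-D3(BJ)/def2-SVP; a solvent model enters by single points alone, on the geometries optimised in the gas phase.

For this step the calculation gives a barrier of 10.2 kcal/mol in a conductor-like polarizable continuum model of acetonitrile and of 9.7 kcal/mol in the SMD (solvation model based on density) continuum model of acetonitrile; that makes a shift of -0.5 kcal/mol.

Taking the 418 counted steps of the class together, the median of the shifts is -1.0 kcal/mol, and -1.5 kcal/mol to -0.5 kcal/mol is the span of eight in ten; this step belongs to those counted and lies at the upper edge of that span.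

Should a further step of the class come up, the barrier in the conductor-like model of acetonitrile less 1.0 kcal/mol serves as the estimate of the one in the SMD model of acetonitrile, plus or minus 0.5 kcal/mol, the farthest that the span runs from its median; the margin is as wide as the shift scatters in the class and says nothing of a model's accuracy.

For the step at hand, 10.2 kcal/mol less 1.0 kcal/mol gives 9.2 kcal/mol, while the SMD model of acetonitrile gives 9.7 kcal/mol, and that leaves 0.5 kcal/mol, inside the margin; the barrier in the conductor-like model of acetonitrile, left as it is, lies just as far from the value computed in the SMD model of acetonitrile, 0.5 kcal/mol. On the same geometries the more reliable ωB97M-V/def2-TZVP puts this step's gas-phase barrier 7.2 kcal/mol higher than B3LYP-D3(BJ)/def2-SVP does.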